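What does this step do to its atoms, and how high is its barrier?

Let us read the groups at the reacting atoms straight off the drawing: `Clc1cccc(/[CH:2]=[CH:4]/[CH2:7][O:5][C:6]#[N:9])c1>>Clc1cccc([C@@H:2]([N:9]=[C:6]=[O:5])[CH:4]=[CH2:7])c1`. The step drawn here, read from left to right, is a [3,3]-sigmatropic rearrangement of an allylic cyanate or thiocyanate to an isocyanate or isothiocyanate.

The reactant has a chain of three carbons on a benzene ring. C2 is bonded directly to that ring and bears one hydrogen. C4 also bears one hydrogen and is doubly bonded to C2, with the ring and C7 trans across this double bond. C7 is a methylene carbon, and it carries O5. O5 carries C6, and C6 is triply bonded to N9, a terminal nitrogen with no other substituent. Those three atoms are the cyanate group. The benzene ring has six carbons, and a chlorine stands on it meta to the chain. The ring and its chlorine are drawn alike on both sides of the arrow. The step involves one molecule only, and reactant and product hold the same atoms.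

Now to the changes. N9-C2 forms and O5-C7 breaks. N9-C6 drops to a double bond, and C6-O5 rises to a double bond. C4-C2 drops to a single bond, and C7-C4 rises to a double bond. At the saddle point, the reacting atoms C2, C4, C7, O5, C6 and N9 form a ring of six atoms.

In the product, C2 bears the benzene ring, its hydrogen, N9 of the new isocyanate group and a new vinyl group. C2 is now a stereocentre, drawn with one configuration. C7 is the terminal methylene of the vinyl group, and O5 is bonded to C6 alone.

Barriers from the reactant at its lowest located minimum, in electronic energy, in the gas phase, on geometries optimised at B3LYP-D3(BJ)/def2-SVP. At M06-2X/def2-TZVP this step's barrier is 21.1 kcal/mol, at ωB97M-V/def2-TZVP 18.3 kcal/mol: a move by -2.8 kcal/mol. The class's own record, 165 steps computed alike: a median move of -2.2 kcal/mol, eight of ten from -2.8 kcal/mol to -1.1 kcal/mol: this step lies at the lower edge of that span. Add the class's median to a barrier at M06-2X/def2-TZVP: in eight of ten or more of these steps the sum lay within 1.1 kcal/mol of the barrier at ωB97M-V/def2-TZVP; on a next step of the class allow for as much. Held against this step: the sum, 18.9 kcal/mol, lies 0.6 kcal/mol from the barrier at ωB97M-V/def2-TZVP, 18.3 kcal/mol: inside the allowance.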